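`CC(C)[CH2:4][C:3]([NH:1][c:2]1cc(-c2ccnc3c(C(=O)c4cccs4)cnn23)ccc1F)=[O:5]`
`CC[CH:12](CC)[C:9](=[O:8])[NH:13][c:11]1c2ncc(-c3ccc(OC)c(OC)c3)cc2n[s:7]1`

The bond that turns joins a carbonyl carbon to a nitrogen carrying a hydrogen and an aromatic ring: C3-N1 in `CC(C)[CH2:4][C:3]([NH:1][c:2]1cc(-c2ccnc3c(C(=O)c4cccs4)cnn23)ccc1F)=[O:5]`, compound P, and C9-N13 in `CC[CH:12](CC)[C:9](=[O:8])[NH:13][c:11]1c2ncc(-c3ccc(OC)c(OC)c3)cc2n[s:7]1`, compound Q. The step, each time, is a rotation about the carbon-nitrogen bond of an N-aryl amide. Both drawings place the same kinds of neighbour on the axis: an oxygen and an alkyl carbon on the carbonyl carbon, a hydrogen and a ring carbon on the nitrogen. Both energies and geometries were produced by the neural network potential OrbMol v2. Reading a drawing for this motion begins with the atoms that must pass one another as the axis turns. At the carbonyl end, C4 of compound P is a methylene carrying an isopropyl group, whereas C12 of compound Q is a methine carrying two ethyl groups. At the nitrogen end, C2 belongs to a benzene ring with fluorine ortho to it, whereas C11 belongs to a sulfur-containing ring and is bonded directly to S7, which is also bonded to a ring nitrogen. The molecules differ in more than the groups beside the axis. The benzene ring of compound P holds, meta to C2, a fused pair of nitrogen-containing rings, and a carbonyl links that pair to a thiophene ring. In compound Q, the sulfur-containing ring is fused to a pyridine ring that carries a phenyl group with methoxy groups on adjacent carbons.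

All atoms stay bonded as drawn, and only the arrangement about the axis changes. The side of O5 of compound P is held by C2 in the form it leaves and by H1 in the form it reaches. In the form it leaves C3-N1 of compound P is 1.38 Å, at the transition state 1.46 Å, in the form it reaches 1.38 Å. C4-C3 of compound P turns as well on the way, and N1-C2 of compound P turns as well on the way. The measure is gas-phase electronic energy, from the first minimum. Leaving the first form takes a climb of 13.7 kcal/mol to the saddle point for compound P. Each barrier comes from one starting conformer only. Counted from the start, the final form of compound P is 3.1 kcal/mol higher. The potential was fitted to ωB97M-V in def2-TZVPD.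

The second molecule exchanges the same kinds of partner. The side of O8 of compound Q is held by C11 in the form it leaves and by H13 in the form it reaches. In the form it leaves the dihedral angle O8-C9-N13-H13 of compound Q is about 180°, at the transition state 59°, in the form it reaches about 5°, and the torsion O8-C9-N13-C11 of compound Q goes from about 0° in the form it leaves to -71° at the saddle and to about 180° in the form it reaches. C9-N13 of compound Q moves from 1.37 Å through 1.46 Å in the transition structure to 1.39 Å. C9-C12 of compound Q stays at 1.51 Å throughout, and C9-O8 of compound Q reads 1.20 Å at the saddle point, against 1.22 Å in the form it leaves and 1.21 Å in the form it reaches. At the transition state both groups on N13 of compound Q lean toward O8, one on each face of the carbonyl plane. The total of the bond angles around N13 of compound Q reads about 340° at the saddle, against 360° in the form it leaves and 360° in the form it reaches. The twist about N13-C11 (zero when flat) of compound Q is about 0° in the form it leaves, about 35° in the transition state and about 20° in the form it reaches. This turn demands a climb of 19.3 kcal/mol to the saddle point for compound Q. A single way over the top was located for each molecule, and more may exist. The second minimum of compound Q sits 10.8 kcal/mol above the first, which leaves a return barrier of compound Q of 8.5 kcal/mol. From compound P to compound Q the barrier goes up by 5.6 kcal/mol.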